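`C[C:7](C)=[CH:2]O.N=[C:3]=[O:9]`

Student: How far does the barrier of this ring closure depend on the level at which it is evaluated?

Tutor: Start with the ring in which the bonds change. At the saddle point the reacting atoms C7, C2, O9 and C3 form a ring of four atoms. The whole step is `C[C:7](C)=[CH:2]O.N=[C:3]=[O:9]>>[H]/N=[C:3]1/[O:9][C@@H:2](O)[C:7]1(C)C`. One reactant is `C[C:7](C)=[CH:2]O`, where C7 bears two methyl groups and C2 bears the hydroxyl group. The other is `N=[C:3]=[O:9]`, where C3 lies between the nitrogen and O9. Two bonds form: C7-C3 is a new bond, and C2-O9 is a new bond as well. C7-C2 drops to a single bond, and C3-O9 drops to a single bond too. The nitrogen keeps its double bond to C3 and stays outside the ring of the product `[H]/N=C1/O[C@@H](O)C1(C)C`.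

The saddle point and the minima on both sides were optimised at B3LYP-D3(BJ)/def2-SVP, and every other level is a single point on those geometries. As a convention for the energies, the level is B3LYP-D3(BJ)/def2-SVP in the gas phase and the energies are given in electronic energy, unless something else is named; a barrier is counted from the separated molecules.

What is open now? How high is the barrier at the geometry's own level? Which way, and by how much, does each of the other two levels shift it?

The shifts come before the barriers themselves. For the level that shares the basis set of the geometry's own level, in electronic energy in the gas phase, the change from B3LYP-D3(BJ)/def2-SVP to B3LYP/def2-SVP//B3LYP-D3(BJ)/def2-SVP raises the barrier, counted from the separated molecules, by 5.9 kcal/mol. For the remaining level, in electronic energy in the gas phase, the change from B3LYP-D3(BJ)/def2-SVP to ωB97M-V/def2-TZVP//B3LYP-D3(BJ)/def2-SVP raises the barrier, counted from the separated molecules, by 2.8 kcal/mol.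

Now the barriers, in the same order of levels. The calculation finds that, on the geometries optimised at B3LYP-D3(BJ)/def2-SVP, the saddle point's and those of the minima on both sides, the barrier in electronic energy above the separated molecules in the gas phase comes to 37.7 kcal/mol at B3LYP-D3(BJ)/def2-SVP, 43.5 kcal/mol at B3LYP/def2-SVP and 40.5 kcal/mol at ωB97M-V/def2-TZVP.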